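What sits on the reacting atoms in `C1CC1/[CH:3]=[CH:8]/[CH:6]=[CH2:5].FC(F)[CH:4]=[O:2]>>FC(F)[C@H:4]1[CH2:5][CH:6]=[CH:8][C@@H:3](C2CC2)[O:2]1`? A cyclopropyl group stands on C3, at one end of the diene, and a difluoromethyl group stands on C4, the carbonyl carbon; C5, at the other end of the diene, is a bare methylene end.

As drawn, from left to right, this step is a hetero-Diels-Alder reaction of a diene with a heterodienophile.

What has to change? Two bonds form, C5-C4 and C3-O2, and the endo transition state holds a ring of six atoms. C4-O2, C5-C6 and C8-C3 each drop to a single bond, and C6-C8 rises to a double bond.

How high should the climb be? The forecaster reasoned that the cyclopropyl group would raise the diene's occupied frontier orbital. The forecaster reasoned that the difluoromethyl group would lower the empty orbital of the carbonyl. The gap should then be smaller than for an unsubstituted pair, and the barrier should sit below that of an unactivated diene with formaldehyde.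

And the energy of reaction? The forecaster reasoned that two pi bonds would be traded for two sigma bonds and a six-membered ring. The strong carbon-oxygen pi bond should make the step less exothermic than an all-carbon one, but the electronic energy should still run clearly downhill.

Any test of this needs a convention: unless something else is named, an energy here is an electronic energy at ωB97M-V/def2-TZVP on geometries from B3LYP-D3(BJ)/def2-SVP in the gas phase and a barrier is counted from the separated molecules. The calculation arrives at a barrier that comes to 14.9 kcal/mol above the separated molecules, in electronic energy at ωB97M-V/def2-TZVP//B3LYP-D3(BJ)/def2-SVP in the gas phase. As for the height of the saddle point, the blind forecast of 19.0 kcal/mol for the barrier in electronic energy above the separated molecules at ωB97M-V/def2-TZVP//B3LYP-D3(BJ)/def2-SVP in the gas phase proved 4.1 kcal/mol too high.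

But is a bare electronic energy the number one wants? Zero-point energy is the next term to ask about, and here the calculation reports a barrier that comes to 17.1 kcal/mol above the separated molecules, in electronic energy with zero-point energy at ωB97M-V/def2-TZVP//B3LYP-D3(BJ)/def2-SVP in the gas phase. Enthalpy is the following question, and it brings a barrier that comes to 16.0 kcal/mol above the separated molecules, in enthalpy at ωB97M-V/def2-TZVP//B3LYP-D3(BJ)/def2-SVP in the gas phase.

The free energy of activation is the difference in Gibbs free energy between the saddle point and the starting molecules, at a stated temperature and standard state. The harmonic treatment gives a barrier that comes to 30.6 kcal/mol above the separated molecules, in free energy (harmonic, 1 atm) at ωB97M-V/def2-TZVP//B3LYP-D3(BJ)/def2-SVP in the gas phase. What of the low modes? Their separate treatment yields a barrier that comes to 31.2 kcal/mol above the separated molecules, in free energy (low modes after Grimme, 1 atm) at ωB97M-V/def2-TZVP//B3LYP-D3(BJ)/def2-SVP in the gas phase. The standard state is one more choice, and the harmonic route leads to a barrier that comes to 28.7 kcal/mol above the separated molecules, in free energy (harmonic, 1 M) at ωB97M-V/def2-TZVP//B3LYP-D3(BJ)/def2-SVP in the gas phase.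

Is the answer tied to one functional? On the geometries optimised at B3LYP-D3(BJ)/def2-SVP, the saddle point's and those of the minima on both sides, the barrier in electronic energy above the separated molecules in the gas phase comes to 9.3 kcal/mol at B3LYP-D3(BJ)/def2-SVP, 16.1 kcal/mol at B3LYP/6-31G(d), 14.8 kcal/mol at M06-2X/def2-TZVP, 16.0 kcal/mol at ωB97X-D/def2-TZVP and 14.9 kcal/mol at ωB97M-V/def2-TZVP.

Does a continuum around the molecules move the barrier? Going from the gas phase to the SMD (solvation model based on density) continuum model of acetonitrile at B3LYP-D3(BJ)/def2-SVP, in electronic energy, moves the barrier, counted from the separated molecules, by 0.2 kcal/mol: the two values count as about the same. Likewise, going from the gas phase to the SMD (solvation model based on density) continuum model of toluene at B3LYP-D3(BJ)/def2-SVP, in electronic energy, moves the barrier, counted from the separated molecules, by 0.1 kcal/mol: the two values count as about the same.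

Where does the step lead? The path has a reaction energy of -28.9 kcal/mol between the minima at the two ends of the path, in electronic energy at ωB97M-V/def2-TZVP//B3LYP-D3(BJ)/def2-SVP in the gas phase. The molecules show a reaction energy of -34.3 kcal/mol between the separate, relaxed molecules of the two sides, in electronic energy at ωB97M-V/def2-TZVP//B3LYP-D3(BJ)/def2-SVP in the gas phase. The blind forecast of -25.0 kcal/mol for the reaction energy in electronic energy between the separate, relaxed molecules of the two sides at ωB97M-V/def2-TZVP//B3LYP-D3(BJ)/def2-SVP in the gas phase proved 9.3 kcal/mol too high.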